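Question: how closely can the barrier of the addition `CC(=O)[C:8](C)=[CH2:9].O=[C:4]=[O:7]>>CC(=O)[C:8]1(C)[O:7][C:4](=O)[CH2:9]1` be estimated from its class of reactions alone, and how do the class's bond lengths stand beside those of its own saddle point?

Begin with the drawings. The first reactant, `CC(=O)[C:8](C)=[CH2:9]`, holds a terminal methylene carbon, C9, joined by a double bond to C8. C8 carries a methyl group and an acetyl group. The second reactant, `O=[C:4]=[O:7]`, is carbon dioxide, with the carbon C4 and one of its two oxygen atoms, O7, as the reacting pair. In the product, `CC(=O)[C:8]1(C)[O:7][C:4](=O)[CH2:9]1`, these four atoms are joined in a ring, so two new bonds are needed. C9-C4 forms between the methylene carbon and the carbon of carbon dioxide. C8-O7 forms between the substituted carbon and the oxygen. C8-C9 drops to a single bond, and C4-O7 drops to a single bond as well. The second oxygen on C4 stays doubly bonded and ends as the carbonyl oxygen outside the ring. The acetyl and methyl groups remain on C8 untouched. At the saddle point the reacting atoms form a ring of four atoms.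

With the bond changes fixed, the reaction can be placed among its relatives.

The class is defined by the bonds that form and change their bond order (C9-C4 and C8-O7 form, and C8-C9 and C4-O7 change their bond order), by two reactant molecules and by the RGD1 data set, computed anew at B3LYP-D3(BJ)/def2-SVP; nothing else is shared by rule. The numbers of the class are counted over 40 of the reactions of this class from the RGD1 data set that we have computed anew, each with a path of our own that joins its two ends.

An energy scale has to be agreed next: what follows is electronic energy at ωB97M-V/def2-TZVP on geometries from B3LYP-D3(BJ)/def2-SVP in the gas phase wherever nothing else is named, with each barrier counted from the complex of the two partners.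

How well does such a card do when it is tested on its own reactions? The test yields a mean absolute error of 12.3 kcal/mol for the card's own estimate of the barrier in electronic energy (the median of the other members), each member left out in turn.

What is the anchor? The card has a median barrier of the class of 58.0 kcal/mol in electronic energy above the complex of the two partners. The spread around it is marked at one end by a 10th-percentile barrier of the class of 35.1 kcal/mol. At the other end stands a 90th-percentile barrier of the class of 71.6 kcal/mol. On the side of the reaction energy the card holds a median reaction energy of the class of 8.9 kcal/mol in electronic energy.

Now the number for the case in hand. For the addition of carbon dioxide to this enone, the class card's estimate of 58.7 kcal/mol for the barrier in electronic energy above the complex of the two partners at ωB97M-V/def2-TZVP//B3LYP-D3(BJ)/def2-SVP in the gas phase, made without this reaction, came out 5.6 kcal/mol too high.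

The reaction's own path, once located, has a 53.1 kcal/mol barrier in electronic energy above the complex of the two partners at ωB97M-V/def2-TZVP//B3LYP-D3(BJ)/def2-SVP in the gas phase. Between its ends the same path shows a reaction energy of 11.2 kcal/mol in electronic energy between the minima at the two ends of the path at ωB97M-V/def2-TZVP//B3LYP-D3(BJ)/def2-SVP in the gas phase.

Where on the path does the saddle point lie, and which of the two new bonds has come further there? For words of this kind, bond orders are Wiberg bond orders in the IAO basis, at B3LYP-D3(BJ)/def2-SVP. By that measure, this is an early transition state. Of the two closing contacts, C9-C4 is further along than C8-O7 at the transition state.

The lengths come at the end. For the carbon-carbon contact the card has a median C9-C4 length of 1.84 Å at the transition states of the class, with a 10th-percentile C9-C4 length of 1.68 Å. The optimised saddle point of this reaction shows C9-C4 at 1.77 Å and C8-O7 at 2.18 Å at the transition state. For the carbon-carbon contact, the class card's estimate of 1.85 Å for C9-C4 at the transition state, made without this reaction, came out 0.08 Å too long. For the carbon-oxygen contact, the class card's estimate of 2.12 Å for C8-O7 at the transition state, made without this reaction, came out 0.06 Å too short.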